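`CS[C:2](=[S:1])[O:4][CH2:6][CH2:9]OC(C)=O`

The thiocarbonyl carbon C2 of `CS[C:2](=[S:1])[O:4][CH2:6][CH2:9]OC(C)=O` carries three groups: the thione sulfur S1, a methylthio group and the oxygen O4. O4 links C2 to the methylene carbon C6, and C6 is joined to C9, another methylene carbon, which bears an acetoxy group and, among its two hydrogens, H9. The reaction as drawn is `CS[C:2](=[S:1])[O:4][CH2:6][CH2:9]OC(C)=O>>CS[C:2]([SH:1])=[O:4].CC(=O)O[CH:9]=[CH2:6]`. As drawn, from left to right, this step is a Chugaev elimination. In this one step the H9-S1 bond forms, while the H9-C9 and C6-O4 bonds break. At the saddle point the reacting atoms form a ring of six atoms. C9-C6 rises to a double bond, O4-C2 rises to a double bond, and C2-S1 drops to a single bond. Two molecules result: `CS[C:2](=[O:4])[SH:1]`, in which C2 now bears a carbonyl oxygen and a thiol sulfur, and vinyl acetate, `[CH2:6]=[CH:9]OC(C)=O`, in which C6 and C9 are the alkene carbons. Electronic energies in the gas phase, barriers from the reactant at its lowest located minimum; both levels on geometries from B3LYP-D3(BJ)/def2-SVP. This step's barrier is 42.7 kcal/mol at B3LYP-D3(BJ)/def2-SVP and 42.0 kcal/mol at B3LYP-D3(BJ)/def2-TZVP: it moves by -0.7 kcal/mol. The class's own record, 105 steps computed alike: a median move of -1.6 kcal/mol, eight of ten from -2.3 kcal/mol to -1.0 kcal/mol: this step lies over the upper end of that span. For a next step of this class computed alike, add the class's median to its barrier at B3LYP-D3(BJ)/def2-SVP and allow 0.7 kcal/mol either way for the barrier at B3LYP-D3(BJ)/def2-TZVP: it held in eight of ten or more of these steps. Taken as it is, this step's barrier at B3LYP-D3(BJ)/def2-SVP misses the one at B3LYP-D3(BJ)/def2-TZVP by 0.7 kcal/mol; once the median is added the distance is 0.9 kcal/mol (the sum: 41.1 kcal/mol): outside the allowance; on this step the median added makes the miss larger, not smaller. This step is itself among the 105 steps counted.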